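`C[C:5](=[C:4]=N)[CH:2]=[C:7](C)C`

C5-C7 and C2-C4 are the two bonds that have to be made in `C[C:5](=[C:4]=N)[CH:2]=[C:7](C)C>>[H]/N=[C:4]1/[C:5]2(C)[CH:2]1[C:7]2(C)C`. Sorted by what happens to the bonds, this step stands with steps that start from one molecule, from a public data set, recomputed alike, in which likewise two carbon-carbon bonds form and two carbon-carbon double bonds become single bonds. Of a structure only the changing bonds, and which of them have an atom in common, decide on membership; 9 non-hydrogen atoms is the largest member's size. The reactant is one open carbon chain with a nitrogen at its end. The nitrogen carries one hydrogen, and C4 has double bonds on both sides, to the nitrogen and to C5. C5 carries a methyl group and a single bond to C2. C2 carries one hydrogen and a double bond to C7, and C7 carries two methyl groups. C5 and C7 are both neighbours of C2, and C2 and C4 are both neighbours of C5. C5-C7 forms between the methyl-bearing carbon of the cumulated unit and the dimethyl end of the alkene. C2-C4 forms between the hydrogen-bearing alkene carbon and the central carbon of the cumulated unit. C5-C4 drops to a single bond, and C7-C2 drops to a single bond. New in the product is a bicyclic core of two three-membered rings, C5, C2, C4 and C5, C2, C7, sharing the C5-C2 edge. Outside the rings, C4 bears the double bond to nitrogen, C5 a methyl group, C2 a hydrogen and C7 two methyl groups. Both barriers are electronic energies in the gas phase, counted from the minimum at the reactant end of the path, on geometries from B3LYP-D3(BJ)/def2-SVP. At B3LYP/def2-SVP this step's barrier is 60.7 kcal/mol, at B3LYP-D3(BJ)/def2-SVP 59.7 kcal/mol: a move by -1.0 kcal/mol. The 53 steps of its class computed alike show -0.3 kcal/mol in the median for that change, eight of ten between -1.6 kcal/mol and +0.1 kcal/mol: this step lies inside that span. A small median move, -0.3 kcal/mol: the allowance is what to mind; take the barrier at B3LYP/def2-SVP of a next step computed alike and add the median of its class; the barrier at B3LYP-D3(BJ)/def2-SVP should lie within 1.3 kcal/mol of that: it held in eight of ten or more of these steps. Taken as it is, this step's barrier at B3LYP/def2-SVP misses the one at B3LYP-D3(BJ)/def2-SVP by 1.0 kcal/mol; the class's median added gives a sum of 60.4 kcal/mol, 0.7 kcal/mol away: within the allowance. This step is itself among the 53 steps counted.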